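`C1COC(/[CH:8]=[CH:1]/[CH2:7][B:4]2OCCO2)O1`

B4 stands in a five-membered ring with two oxygen atoms and two carbon atoms, and its third bond goes to the methylene carbon C7. C7 is joined to C1, C1 is double-bonded to C8, and C8 carries a cyclic acetal group, itself a five-membered ring. The step as drawn is `C1COC(/[CH:8]=[CH:1]/[CH2:7][B:4]2OCCO2)O1>>C1COC([C@@H:8]([CH:1]=[CH2:7])[B:4]2OCCO2)O1`. In it B4-C8 forms and B4-C7 breaks, while C1-C8 drops to a single bond and C7-C1 rises to a double bond. The step drawn here, read from left to right, is a 1,3-borotropic shift of an allylboron compound.

What might be read from these structures alone? The forecaster reasoned that the empty p orbital of boron could reach across to the far alkene carbon as the old bond to boron lengthens. The forecaster pictured B4 partly bonded to C7 and C8 at once. Both bond changes should then fall in the same phase of the path, in a single stage.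

The forecaster argued that lone pairs on the two ring oxygens would feed the empty orbital. That donation should weaken the hold of boron on the alkene, and it should make the shift harder.

The forecaster judged that the product should lie somewhat above the reactant in energy, since the shift would turn an internal alkene into a terminal vinyl group and would move boron onto a secondary carbon. The forecaster concluded that the transition state should lie late, on the product side.

For all that follows, barriers are counted from the minimum at the reactant end of the path; unless something else is named they are given in electronic energy, in the gas phase, at B3LYP-D3(BJ)/def2-SVP. Likewise, bond orders are Wiberg bond orders in the IAO basis.

Take the distances from B4 to C8 and to C7: at 1% of the stretch of the path in which the bonds change the electronic energy at B3LYP-D3(BJ)/def2-SVP in the gas phase is 12.5 kcal/mol above the minimum at the reactant end of the path, with B4-C8 at 2.54 Å (bond order 0.08), B4-C7 at 1.57 Å (0.92).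

Where does the transition state lie? The transition state lies at 54% of the stretch of the path in which the bonds change. B4-C8 and B4-C7 are about equally far along at the transition state. The blind forecast that the transition state would be late does not hold: judged by how far the bond changes have come at the transition state, 55% on average (under 40% early, over 60% late), the transition state is central; the per cent of the stretch says where it lies on the way, which is another measure.

Each of the two bonds at B4 has its own midpoint: B4-C8 reaches half of its change at 50% of the stretch of the path in which the bonds change, and B4-C7 reaches half of its change at 52% of that stretch. On the sequence of the two boron-carbon bonds, the blind forecast that the two bonds would change together along the path is left without a verdict here.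

How high is the saddle point? The climb comes out as a barrier of 38.8 kcal/mol in electronic energy above the minimum at the reactant end of the path at ωB97M-V/def2-TZVP//B3LYP-D3(BJ)/def2-SVP in the gas phase. Beside it stands a barrier of 38.4 kcal/mol in electronic energy above the minimum at the reactant end of the path at B3LYP-D3(BJ)/def2-SVP in the gas phase. The blind forecast of 36.0 kcal/mol for the barrier in electronic energy above the minimum at the reactant end of the path at B3LYP-D3(BJ)/def2-SVP in the gas phase lies 2.4 kcal/mol under the calculated value.

Back to B4, with C8 and C7 once more: at 99% of the stretch of the path in which the bonds change the electronic energy at B3LYP-D3(BJ)/def2-SVP in the gas phase is 19.5 kcal/mol above the minimum at the reactant end of the path, with B4-C8 at 1.56 Å (bond order 0.88), B4-C7 at 2.52 Å (0.09).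

At 99% of that stretch the path is not yet at its end: the energy there lies 20.6 kcal/mol above the minimum at the product end of the path. The calculation finds a -1.1 kcal/mol reaction energy in electronic energy between the minima at the two ends of the path at B3LYP-D3(BJ)/def2-SVP in the gas phase.

The blind forecast that the path would run in one stage holds: along the path the bonds change in one stage.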